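What can one be sure of before any calculation? Only the drawing, so start there. The ring `O=c1o[cH:9][cH:3][cH:4][cH:8]1` has two reacting carbons: C8 stands next to the carbonyl carbon of the ring ester, and C9 stands next to the ring oxygen. The alkene partner is either `Cc1ccc([CH:2]=[CH2:7])cc1`, with a 4-methylphenyl group on C2, or `F[CH:2]=[CH2:7]`, with a fluorine on C2. In each partner C7 is a bare methylene end. The two reactions as drawn are `O=c1o[cH:9][cH:3][cH:4][cH:8]1.Cc1ccc([CH:2]=[CH2:7])cc1>>Cc1ccc([C@H:2]2[C@@H:8]3C(=O)O[C@@H:9]([CH:3]=[CH:4]3)[CH2:7]2)cc1` and `O=c1o[cH:9][cH:3][cH:4][cH:8]1.F[CH:2]=[CH2:7]>>O=C1O[C@@H:9]2[CH:3]=[CH:4][C@H:8]1[C@@H:2](F)[CH2:7]2`. In each, C8-C2 and C9-C7 form, C4-C3 rises to a double bond and C2-C7, C8-C4 and C9-C3 drop to single bonds. The one change therefore sits directly on an atom that gains a bond.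

What should that change do? The forecaster reasoned that the 4-methylphenyl group would raise the alkene's highest occupied orbital. The forecaster thought that this group would also delocalize the character developing at C2. The forecaster judged that fluorine would give little such delocalization. The forecaster concluded that the 4-methylphenyl member should have the lower barrier, and it guessed a figure for the gap between the two.

Now the barriers. What follows is electronic energy at ωB97M-V/def2-TZVP on geometries from B3LYP-D3(BJ)/def2-SVP in the gas phase, with each barrier counted from the separated molecules, wherever nothing else is named. The blind forecast that the 4-methylphenyl member would have the lower barrier holds: the barrier in electronic energy above the separated molecules at ωB97M-V/def2-TZVP//B3LYP-D3(BJ)/def2-SVP in the gas phase for the fluoro member, 21.5 kcal/mol, is higher than that for the 4-methylphenyl member, 18.0 kcal/mol. On the size of the gap, the blind forecast of 4.0 kcal/mol for the gap by which the 4-methylphenyl member would lie below the other, both barriers taken in electronic energy above the separated molecules at ωB97M-V/def2-TZVP//B3LYP-D3(BJ)/def2-SVP in the gas phase, came out 0.5 kcal/mol too large, which counts as a hit. The barrier in electronic energy above the separated molecules at ωB97M-V/def2-TZVP//B3LYP-D3(BJ)/def2-SVP in the gas phase of the fluoro member lies 3.5 kcal/mol above that of the 4-methylphenyl member.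

What do the two saddle points look like? Charges are IAO charges and bond orders are Wiberg bond orders in the IAO basis, at B3LYP-D3(BJ)/def2-SVP. The transition state is early in both members. The group sits on C2, and C8-C2 is the new bond at that atom. How long is it in each member? C8-C2 at the transition state of the fluoro member, 2.28 Å, is shorter than that bond at the transition state of the 4-methylphenyl member, 2.51 Å. And C9-C7, the new bond at the methylene end? C9-C7 at the transition state of the fluoro member, 2.11 Å, is longer than that bond at the transition state of the 4-methylphenyl member, 1.98 Å.

How do the two bonds stand within one member? C8-C2 at the transition state of the 4-methylphenyl member, 2.51 Å, is longer than C9-C7, 1.98 Å; at the transition state of the 4-methylphenyl member, C9-C7 is further along than C8-C2. Turning to the fluoro member, C9-C7 at the transition state of the fluoro member, 2.11 Å, is shorter than C8-C2, 2.28 Å.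

What charge do the reacting atoms carry? At the atom bearing the group, the charge on C2 at the transition state of the 4-methylphenyl member, -0.11 e, is more negative than that at the transition state of the fluoro member, 0.17 e. At the methylene end, the charge on C7 at the transition state of the fluoro member, -0.33 e, is more negative than that at the transition state of the 4-methylphenyl member, -0.28 e. For the two reacting atoms of the ring, the two members are about the same in the charge on C8 and the charge on C9, all at the transition state.

Where does the step end? The reaction energy in electronic energy between the separate, relaxed molecules of the two sides at ωB97M-V/def2-TZVP//B3LYP-D3(BJ)/def2-SVP in the gas phase for the fluoro member, -31.8 kcal/mol, is lower than that for the 4-methylphenyl member, -29.1 kcal/mol.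

Does the C8-C2 distance at the transition state go along with the barrier in this pair?

In this pair the lower barrier in electronic energy above the separated molecules at ωB97M-V/def2-TZVP//B3LYP-D3(BJ)/def2-SVP in the gas phase goes with the longer C8-C2 distance at the transition state.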